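Take the bonds that have to be made and broken in `CO/[CH:3]=[CH:1]/[CH2:8][SiH3:4]>>CO[C@H:3]([CH:1]=[CH2:8])[SiH3:4]`: Si4-C3 has to form, and Si4-C8 has to break. The step drawn here, read from left to right, is a 1,3-silyl shift of an allylsilane.

What is the starting molecule? Read the drawing from the left and you meet a methoxy group, whose oxygen is attached to C3. C3 carries one hydrogen and is double-bonded to C1. C1 also carries one hydrogen and is joined by a single bond to C8, a methylene carbon. C8 bears the silyl group, and Si4 holds three hydrogens. Notice that the double bond is drawn trans: the methoxy group on C3 and C8 on C1 stand on opposite sides of it.

Where does the silicon go? The three carbons C8, C1 and C3 form the allyl frame, and Si4 passes from one end of that frame to the other. What becomes of the double bond? It has to change place as well: C8-C1 rises to a double bond, and C1-C3 drops to a single bond. The methoxy group stays on C3, and every hydrogen stays on its carbon, so reactant and product are isomers.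

And what is new in the product? C3 now bears four different substituents, namely the methoxy oxygen, a hydrogen, Si4 and C1, and it is drawn as a stereocentre with a defined configuration. C8 has become the methylene end of a terminal vinyl group.

Geometries from B3LYP-D3(BJ)/def2-SVP; on them electronic energies in the gas phase, barriers from the reactant at its lowest located minimum. The barrier of this step: 57.5 kcal/mol at B3LYP-D3(BJ)/def2-SVP; 55.5 kcal/mol at ωB97M-V/def2-TZVP; the move, -2.0 kcal/mol. The 138 steps of its class computed alike show -1.5 kcal/mol in the median for that change, eight of ten between -2.7 kcal/mol and 0.0 kcal/mol: this step lies inside that span. In eight of ten or more of these steps the class's median, added to the barrier at B3LYP-D3(BJ)/def2-SVP, gave the barrier at ωB97M-V/def2-TZVP to within 1.5 kcal/mol: on a next step of the class computed alike allow for that much. For this step the sum is 56.0 kcal/mol and the barrier at ωB97M-V/def2-TZVP 55.5 kcal/mol: 0.5 kcal/mol apart, within the allowance; without the median added the miss is 2.0 kcal/mol; this step is one of the 138 steps counted.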